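Good morning, everyone; here is the reaction as drawn on the board: `C[C:5](C#N)=[N+:4]=[N-:3].CS(=O)(=O)[C:1]#[N:2]>>CS(=O)(=O)[C:1]1=[N:2][N:3]=[N:4][C@:5]1(C)C#N`. Read the groups at the reacting atoms. What does C5 carry? It carries a methyl group and a cyano group, and a double bond joins it to N4. N4 bears a formal positive charge, and N3, at the end of that chain, bears a formal negative charge. And the other molecule? C1 carries a methylsulfonyl group: the sulfur is bonded directly to C1, and it also holds two oxygens and a methyl group. A triple bond joins C1 to N2, and N2 carries nothing further. How many hydrogens stand on the reacting atoms? None, on either molecule.

As drawn, from left to right, this step is a 1,3-dipolar cycloaddition of a diazo compound to a nitrile.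

Now let us walk through the step. Which atoms meet? C5 of the diazo compound bonds to C1 of the nitrile, and N3 bonds to N2. Two bonds form in this step: C5-C1 and N3-N2. Does anything break outright? No bond does; the old bonds between these atoms stay in place with a drop in order. C5-N4 drops to a single bond. C1-N2 drops to a double bond. Between N4 and N3 you see a double bond drawn on both sides of the arrow. The formal charges on N4 and N3 are gone from the product as drawn.

What happens to the groups? The methyl group and the cyano group stay on C5, and that cyano group is drawn unchanged on the right. The methylsulfonyl group stays on C1. C5 now has four different neighbours, namely C1, N4, the methyl carbon and the cyano carbon, and the product is drawn with one configuration at that stereocentre. C1 keeps its double bond to N2 and stands beside C5.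

At the saddle point the reacting atoms form a ring of five atoms. Now trace the product's ring with your finger: C1, N2, N3, N4, C5, and back to C1.

How far a bond has come means the share that it has made of its change in Wiberg bond order between the path's two ends; energies are electronic, at B3LYP-D3(BJ)/def2-SVP, in the gas phase, counted from the complex of the two partners. The barrier comes to 14.0 kcal/mol, the reaction energy to -5.2 kcal/mol. At the saddle point C5-C1 measures 2.00 Å (bond order 0.42) and N3-N2 measures 2.35 Å (bond order 0.23). There the two forming bonds have come 34% of their way on the mean; in its class, 53 steps computed alike, the median is 33% and eight of ten lie between 28% and 37%: this step lies inside that span. Cut in two at their median reaction energy, -10.0 kcal/mol, these steps part so: the more downhill half has its saddle points at a median of 31%, the other half at 36%: in this class the bonds have come less far at the saddle points of the more downhill steps; this step is of the less downhill half. Beside two other classes computed alike, from the most downhill on, each with its median reaction energy and the median of how far the bonds have come at its saddle points: 112 steps of the kind an addition of a singlet carbene to an alkyne (a cyclopropene forms): -65.7 kcal/mol, 25%; 337 steps of the kind a retro-Diels-Alder loss of dinitrogen from a 3,6-dihydropyridazine to a diene: -31.5 kcal/mol, 39%; this step's own class, 53 steps: -10.0 kcal/mol, 33%. Over the steps of this step's class the bond in C5-C1's place is the further along at the saddle point in 55 of every 100, the one in N3-N2's place in 0; in 45 the two are level or no call can be made; in this step C5-C1 is the further along. In this step's class the bonds have come within 5 points of the class's median in eight of ten or more of the steps: so much to allow for on a next step of the class; less far the more downhill that next step is.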